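`O=[C:2](O)[NH2:6].C/[N:1]=[CH:3]\C`

Four reacting atoms, C2, C3, N1 and N6, form the ring at the saddle point in which the bonds change: `O=[C:2](O)[NH2:6].C/[N:1]=[CH:3]\C>>C[N:1]([C@@H:3](C)[C:2](=O)O)[NH2:6]`. In this step, as in every member of its class, a carbon-carbon bond forms, a nitrogen-nitrogen bond forms, a carbon-nitrogen bond breaks and a carbon-nitrogen double bond becomes a single bond; the members are steps that start from two molecules, all from a public data set and recomputed here. Membership goes by the changing bonds and by which of them share an atom, not by what else the molecules bear; the largest member has 10 non-hydrogen atoms. One molecule is carbamic acid, `[NH2:6][C:2](=O)O`. Its carbon, C2, carries a carbonyl oxygen, a hydroxyl group and the amino nitrogen N6, which has two hydrogens. The other molecule is an imine, `C/[CH:3]=[N:1]\C`. Its nitrogen, N1, carries a methyl group and is double-bonded to C3, and C3 carries a methyl group and one hydrogen. Neither molecule carries a formal charge. On the carbamic acid side, C2-N6 breaks. The carbon of that molecule joins the imine carbon, and the new bond C3-C2 forms. Its amino nitrogen joins the imine nitrogen, and the new bond N1-N6 forms. In the imine, C3-N1 drops to a single bond. The product, `C[C@@H:3]([C:2](=O)O)[N:1](C)[NH2:6]`, is a hydrazine. N1 now carries the methyl group, C3 and the amino group N6. C3 is now a stereocentre with a methyl group, a hydrogen, N1 and a carboxylic acid group, whose carbon is C2. B3LYP-D3(BJ)/def2-SVP, gas phase, for energies, geometries and harmonic frequencies alike; in this class two molecules meet at the saddle point, and both barriers count from the separated molecules. Zero-point energy is what a molecule's vibrations keep at absolute zero; a barrier takes in its change from starting point to saddle point. For this step the calculation gives 81.4 kcal/mol in electronic energy and 82.0 kcal/mol with zero-point energy: its correction is +0.6 kcal/mol. Over 44 counted steps of the class: a median correction of +0.7 kcal/mol, 0.0 kcal/mol to +1.3 kcal/mol for four in five; this step's correction lies inside that range. The rule to carry over: electronic barrier plus 0.7 kcal/mol gives the barrier with zero-point energy, within 0.7 kcal/mol for at least four in five counted steps. Applied here the rule yields 82.1 kcal/mol, the calculation 82.0 kcal/mol; that leaves 0.1 kcal/mol, which is inside the margin.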